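`N=[CH2:4].C=[C:7](C)[N:8](N)N>>C=[CH:7]C.[H]/N=[CH:4]\[N:8](N)N` Methanimine meets an enamine-like alkene whose central carbon bears a methyl group and a nitrogen that carries two amino groups; propene and an amidine-type imine leave. C7-H4 and N8-C4 form, C4-H4 and N8-C7 break, within a ring of four atoms at the transition state. Which bond has come furthest at the transition state: the bond between the imine carbon and its hydrogen, or the bond between the alkene carbon and its nitrogen?

The partners are `N=[CH2:4]` and `C=[C:7](C)[N:8](N)N`, the products `C=[CH:7]C` and `[H]/N=[CH:4]\[N:8](N)N`. In the calculation each end of the path is one complex in which the molecules lie side by side.

In the order reactant end of the path, transition state, product end, the bonds that change have these Wiberg orders (IAO basis, at B3LYP-D3(BJ)/def2-SVP): C7-H4 0.00, 0.51, 0.93; N8-C4 0.02, 0.67, 1.15; C4-H4 0.94, 0.32, 0.00; N8-C7 1.12, 0.81, 0.00. Among the four changing bonds, at the transition state C4-H4, which breaks, has gone through 66% of its change in bond order, the most among the bonds that form or break, and N8-C7, which breaks, through 28%, the least. C4-H4 is the bond from the methanimine carbon to the hydrogen that is transferred, and N8-C7 ties the diamino-substituted nitrogen to the substituted alkene carbon. In the mode that belongs to the single imaginary frequency of 1026i cm-1 at the transition state, C4-H4 and C7-H4 have the largest shares of the stretching of the four forming and breaking bonds: 50% and 48%.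

Again reactant end, transition state, product end of the path: the named atoms' IAO charges, at B3LYP-D3(BJ)/def2-SVP, in e: H4 0.11, 0.04, 0.14; C4 -0.07, 0.07, 0.11; N8 -0.01, 0.13, -0.02; C7 0.12, 0.08, -0.10. N8 is the nitrogen flanked by two amino groups, bonded to the alkene carbon on the reactant side and to the imine carbon on the product side; of the three places it is at the transition state that N8 is most positive: by 0.14 e against the reactant end of the path, by 0.15 e against the product end. C4 is the imine carbon, doubly bonded to the imine nitrogen throughout the drawing, and on the way to the transition state C4 and N8 have become more positive by 0.14 e and 0.14 e: the two largest such shifts among the named atoms. Added up over the changing bonds that end at one atom, the Wiberg orders at the reactant end of the path, at the transition state and at the product end come to: N8 (N8-C4 and N8-C7): 1.14, 1.48, 1.15, highest at the transition state; C4 (N8-C4 and C4-H4): 0.96, 0.99, 1.15, at the transition state neither lowest nor highest by as much as 0.10. Where a labelled nitrogen or oxygen atom with two or more changing bonds is more positive at the transition state than at either end of the path, the sum of these bonds' orders is highest at the transition state, by 0.10 or more against both ends, in 97 of every 100 such atoms in the steps computed for this set as this one was, neither highest nor lowest by that much in 2, and lowest in 1; N8 belongs to the 97 with the highest sum at the transition state.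

For this exchange of hydrogen and nitrogen between the two carbons the computed path has a 78.9 kcal/mol barrier in electronic energy above the separated molecules at ωB97M-V/def2-TZVP//B3LYP-D3(BJ)/def2-SVP in the gas phase.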